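Question: which bonds change in `[CH:3]#[CH:4].CC(C)[S:1][OH:5]>>CC(C)[S@@:1]([CH:4]=[CH2:3])=[O:5]`, and how large is the barrier of this step? The bonds to be made are C3-H5 and C4-S1, and the bond to be broken is O5-H5. As drawn, from left to right, this step is a syn addition of a sulfenic acid to an alkyne over five centres, giving the vinyl sulfoxide. One partner is ethyne, `[CH:3]#[CH:4]`, whose carbons C3 and C4 are joined by a triple bond and each carry one hydrogen. The other is the sulfenic acid `CC(C)[S:1][OH:5]`: S1 carries an isopropyl group and O5, and O5 carries H5. Ethyne bears no substituent, so its two carbons differ only by their labels. In the product `[CH2:3]=[CH:4][S@@:1](=[O:5])C(C)C`, C3 bears the former H5 beside its own hydrogen, C4 bears S1 and one hydrogen, and C3-C4 is a double bond. S1, drawn as a stereocentre, has a double bond to O5. The geometries come from B3LYP-D3(BJ)/def2-SVP; the barriers, electronic energies in the gas phase, count from the separated molecules. This step's barrier is 13.2 kcal/mol at M06-2X/def2-TZVP and 13.0 kcal/mol at ωB97M-V/def2-TZVP: it moves by -0.2 kcal/mol. Its class, 338 steps computed alike, has a median of -0.6 kcal/mol for that change, with eight of ten from -1.1 kcal/mol to -0.3 kcal/mol: this step lies over the upper end of that span. For a next step computed alike, put the ωB97M-V/def2-TZVP barrier at the M06-2X/def2-TZVP barrier plus the class's median, allowance 0.5 kcal/mol: the sum lay that near in eight of ten or more of the steps counted. Before anything is added, this step's two barriers stand 0.2 kcal/mol apart; the sum with the median, 12.6 kcal/mol, is 0.4 kcal/mol off, within the allowance; here the barrier at M06-2X/def2-TZVP taken as it is lies nearer than the sum; the allowance is the longer of the span's two sides from the median, so a step beyond the end nearer the median can still lie within the allowance. This step is itself among the 338 steps counted.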